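Student: Looking at `C1O[C@@H]2[C@H]1[O:1][CH2:8]2>>C1O[C@@H]2[C@H]1[O+:1]=[C-:8]2.[H][H]`, how far is the barrier of this step corrected, and what margin do I keep on a further step of its kind?

Tutor: The bond to be made is H8a-H8b, the bonds to be broken are C8-H8a and C8-H8b, and C8-O1 rises to a double bond. Sorted by what happens to the bonds, this step stands with steps that start from one molecule, from two public data sets, recomputed at one level, in which likewise a hydrogen-hydrogen bond forms, two carbon-hydrogen bonds break and a carbon-oxygen single bond becomes a double bond. Of a structure only the changing bonds, and which of them have an atom in common, decide on membership; 8 non-hydrogen atoms is the largest member's size.

The reactant has six ring atoms in two four-membered rings that share one carbon-carbon bond. Each ring holds one oxygen, one methylene carbon and the two shared carbons, and each shared carbon bears one hydrogen. In the labelled ring, O1 links C8 to one shared carbon. C8 is the methylene carbon of that ring, bonded to O1, to the other shared carbon, and to H8a and H8b. The second ring holds the other oxygen and a methylene carbon, and neither of these atoms carries a label. Both hydrogens of the new bond start on the same atom, C8, and O1 bears no hydrogen. At the saddle point, C8, H8a and H8b form a three-membered ring, and O1 lies outside it. In the product, C8 bears no hydrogen and a formal negative charge, O1 bears a formal positive charge, and H8a and H8b stand as a separate molecule of dihydrogen.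

Both barriers count from the minimum at the reactant end of the path, at B3LYP-D3(BJ)/def2-SVP in the gas phase, with geometries and harmonic frequencies of that level; in this class one molecule passes through the saddle point. The energy that vibrations keep at absolute zero, the zero-point energy, differs between starting point and saddle point: that difference is added to the electronic barrier. In electronic energy the barrier is 91.2 kcal/mol, with zero-point energy 84.6 kcal/mol: this step's correction comes to -6.6 kcal/mol. -6.6 kcal/mol is the median correction over 64 of the class's steps, and -7.0 kcal/mol to -6.3 kcal/mol holds four in five of them; the step told here lies inside that range. For a further step of the class: its electronic barrier less 6.6 kcal/mol, margin 0.4 kcal/mol: enough in at least four of five counted steps. Here: 84.6 kcal/mol with the median correction, 84.6 kcal/mol by the calculation: 0.0 kcal/mol apart, inside the margin.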